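Student: The two ends of `C#[N+][NH-]` can each bond to either carbon of the double bond in `C/C=C/C1CCC1`, so which pairing does the calculation pick out, and how high are the barriers?

Tutor: Let us walk from the structures to the numbers. Both paths begin with the same two molecules, and they part ways over which end meets which carbon. Path 1 is drawn as `[CH:5]#[N+:7][NH-:6].C/[CH:2]=[CH:9]/C1CCC1>>C[C@H:2]1[CH:5]=[N:7][NH:6][C@@H:9]1C1CCC1`. Path 2 is drawn as `[CH:5]#[N+:7][NH-:6].C/[CH:2]=[CH:9]/C1CCC1>>C[C@@H:2]1[NH:6][N:7]=[CH:5][C@H:9]1C1CCC1`.

Read the labels with care. In the three-atom chain, C5 carries one hydrogen and is triple-bonded to N7, which bears the formal positive charge. N7 is joined to N6, which carries one hydrogen and the formal negative charge. In the other molecule, C2 bears the methyl group, C9 bears the cyclobutyl ring, and those two carbons share the double bond.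

Now the fork. Path 1 joins C5 to C2 and N6 to C9. Path 2 makes the opposite pairing, joining C5 to C9 and N6 to C2. On either path two bonds form, and C2-C9 drops to a single bond. The triple bond C5-N7 is drawn as a double bond in each product. Each product holds a five-membered ring made of C2, C9, N6, N7 and C5. The two rings differ in their substituents: in the product of path 1 the methyl-bearing carbon is bonded to C5, and in the product of path 2 the cyclobutyl-bearing carbon is bonded to C5.

That leaves several open questions. What do the alkene carbons look like at each transition state? How high is each barrier? Do the two products differ in energy? Where on its path does each transition state stand, and how evenly have the two new bonds come along?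

Start with the alkene carbons, and keep one convention in mind: the bond orders are of Wiberg's kind, in the IAO basis and the charges are IAO charges, at B3LYP-D3(BJ)/def2-SVP. C2 is the carbon meeting C5 on path 1, and the calculation has a charge of -0.14 e on C2 at the transition state of path 1 and a charge of -0.12 e on C9. C9 is the carbon meeting C5 on path 2, where the optimised structure carries a charge of -0.15 e on C9 at the transition state of path 2 and a charge of -0.11 e on C2.

Next come the energies, and they need a convention of their own: unless something else is named, barriers are counted from the separated molecules and given in electronic energy, in the gas phase, at ωB97M-V/def2-TZVP//B3LYP-D3(BJ)/def2-SVP. Both paths share their starting molecules, and the height of each saddle point is the next thing to ask about. The barrier in electronic energy above the separated molecules at ωB97M-V/def2-TZVP//B3LYP-D3(BJ)/def2-SVP in the gas phase on path 1, 9.1 kcal/mol, and that on path 2, 9.3 kcal/mol, are about the same. Put as a gap, the barrier in electronic energy above the separated molecules at ωB97M-V/def2-TZVP//B3LYP-D3(BJ)/def2-SVP in the gas phase of path 2 and that of path 1 lie 0.2 kcal/mol apart, which counts as about the same. For the verdict, path 1 and path 2 lie too close to name a winner.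

What about the two ring products drawn above? The reaction energy in electronic energy between the separate, relaxed molecules of the two sides at ωB97M-V/def2-TZVP//B3LYP-D3(BJ)/def2-SVP in the gas phase on path 1, -68.0 kcal/mol, and that on path 2, -68.0 kcal/mol, are about the same.

Turn now to the saddle points themselves, one question at a time. Where does each one stand along its path? The transition state is early in both paths. How do the two paths compare in the progress of their bonds and in the charges on the ends of the three-atom chain? Here the two paths are about the same in the mean share of their change in bond order that the two forming bonds have made, the charge on C5 and the charge on N6, all at the transition state. The synchronicity is the number to look at next, and in the calculation the synchronicity at the transition state of path 2, 0.91, is larger than that at the transition state of path 1, 0.84.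

One pair of barriers remains for you to weigh: the barrier in electronic energy above the separated molecules at B3LYP-D3(BJ)/def2-SVP in the gas phase on path 1, 5.6 kcal/mol, and that on path 2, 5.8 kcal/mol, are about the same.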